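Let us start with what is on the board. The first partner is `CC[C:6]#[N+:5][CH2-:8]`: C6 carries an ethyl group and is tied through N5 to C8, a bare methylene end with the formal negative charge, while N5 has the formal positive charge. The second partner is `C[C:9]#[C:2]c1ccc(Br)cc1`: a triple bond between C2 and C9, with a bromophenyl ring on C2 and a methyl group on C9. The bromine stands para on that ring, away from the triple bond. We have an ethyl-bearing end and a methylene end on one molecule, and an aryl-bearing end and a methyl-bearing end on the other.

Each end of the first partner has to find one alkyne carbon, and there are two ways to pair them. Path 2 is `CC[C:6]#[N+:5][CH2-:8].C[C:9]#[C:2]c1ccc(Br)cc1>>CC[C:6]1=[N:5][CH2:8][C:9](C)=[C:2]1c1ccc(Br)cc1`: C6-C2 forms and C8-C9 forms. Path 1 is `CC[C:6]#[N+:5][CH2-:8].C[C:9]#[C:2]c1ccc(Br)cc1>>CC[C:6]1=[N:5][CH2:8][C:2](c2ccc(Br)cc2)=[C:9]1C`: C6-C9 forms and C8-C2 forms. Either way, the product holds a five-membered ring with one double bond to nitrogen and one between two carbons. On path 2 we draw `CC[C:6]1=[N:5][CH2:8][C:9](C)=[C:2]1c1ccc(Br)cc1`, where the ethyl-bearing ring carbon sits next to the aryl-bearing one. On path 1 we draw `CC[C:6]1=[N:5][CH2:8][C:2](c2ccc(Br)cc2)=[C:9]1C`, where the ethyl-bearing ring carbon sits next to the methyl-bearing one and the aryl-bearing carbon sits next to the ring methylene. In both drawings C2 and C9 are joined by a double bond.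

Which pairing should come with the smaller barrier, judging by the structures alone? The forecaster reasoned that C6 was the more nucleophilic of the two ends. It reasoned that the aryl ring would make C9, the carbon remote from the ring, the readier acceptor of electron density. It thought that C2 could better stabilise the charge shared with the weaker end. The forecaster concluded that electronic matching paired C6 with C9 and C8 with C2. The forecaster argued that on path 2 the ethyl group would have to approach the carbon carrying the aryl ring, and that on path 1 it would sit beside the small methyl group. The forecaster expected that path 1 would have the lower barrier.

The setting, unless another is named: electronic energy, ωB97M-V/def2-TZVP//B3LYP-D3(BJ)/def2-SVP, the gas phase, with a barrier measured from the complex of the two partners. Turning to the two barriers, the blind forecast that path 1 would have the lower barrier does not hold: the barrier in electronic energy above the complex of the two partners at ωB97M-V/def2-TZVP//B3LYP-D3(BJ)/def2-SVP in the gas phase on path 1, 14.8 kcal/mol, and that on path 2, 14.3 kcal/mol, are about the same.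

Now we can look at the saddle points themselves. Take path 2 to begin with, where C6 reaches for C2 and C8 reaches for C9. C6-C2 at the transition state of path 2, 2.47 Å, and C8-C9, 2.47 Å, are about the same. Bond orders are Wiberg bond orders in the IAO basis, at B3LYP-D3(BJ)/def2-SVP. How far have the new bonds come on path 2? Here C6-C2 has covered 15% of the way to its product bond order at the transition state of path 2, and C8-C9 has covered 21% of the way to its product bond order.

On path 1 the pairing is swapped, with C6 facing C9 and C8 facing C2. C6-C9 at the transition state of path 1, 2.34 Å, is shorter than C8-C2, 2.60 Å. Reading the bond orders on this path, C6-C9 has covered 22% of the way to its product bond order at the transition state of path 1, and C8-C2 has covered 16% of the way to its product bond order. Where do the two saddle points stand along their paths? The transition state is early in both paths.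

With both structures on the board, we come back to the energies. The barrier in electronic energy above the complex of the two partners at ωB97M-V/def2-TZVP//B3LYP-D3(BJ)/def2-SVP in the gas phase of path 2 and that of path 1 lie 0.5 kcal/mol apart, which counts as about the same. Path 2 and path 1 lie too close to name a winner.

And the products at the end of each path? The reaction energy in electronic energy between the minima at the two ends of the path at ωB97M-V/def2-TZVP//B3LYP-D3(BJ)/def2-SVP in the gas phase on path 1, -89.1 kcal/mol, and that on path 2, -89.2 kcal/mol, are about the same.

The barriers at the level of the geometries belong on the board as well. Path 2 has a 13.1 kcal/mol barrier in electronic energy above the complex of the two partners at B3LYP-D3(BJ)/def2-SVP in the gas phase on path 2. Path 1 has a 13.2 kcal/mol barrier in electronic energy above the complex of the two partners at B3LYP-D3(BJ)/def2-SVP in the gas phase on path 1.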